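Given the step `C[N:2](C)Cc1cccc(Cl)c1.N#C[CH2:6][Br:7]>>C[N+:2](C)(Cc1cccc(Cl)c1)[CH2:6]C#N.[Br-:7]`, the forecaster thought first of a backside displacement at C6 by the amine nitrogen N2. The step drawn here, read from left to right, is a Menshutkin reaction (an amine with an alkyl halide). Partner A is `C[N:2](C)Cc1cccc(Cl)c1`, which bears N2, and partner B is `N#C[CH2:6][Br:7]`, which bears C6 and Br7. In partner A, N2 carries two methyl groups and a benzyl group, and the ring of that benzyl group has a chlorine at the meta position. In partner B, C6 carries the cyano group and Br7. Two bonds change: N2-C6 forms and C6-Br7 breaks. The products are a cation with four carbons on N2 and a bromide anion.

The forecaster reasoned that the cyano group next to C6 should loosen the bonding at the substitution centre. It reasoned that this alkylation should be considerably faster than that of a plain alkyl bromide. Bromide was expected to be a good leaving group. The forecaster judged that the two methyl groups would leave the nitrogen accessible. The chlorine on the ring was thought to reduce the donor strength of N2 slightly, since it would act from a distance and mainly through the framework. The forecaster concluded that the barrier above the encounter complex should lie below that of a simple ethyl bromide.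

For the geometry, the forecaster reasoned that a neutral amine would have to build up positive charge. It reasoned that charge separation would have to be developed before the surrounding medium paid off. The carbon-bromine bond should be stretched from its equilibrium value, with the cyano group stabilizing the centre. Both partial bonds should be moderately extended. The forecaster concluded that the transition state should be central.

The account of the calculation opens with the frontier orbitals of the separate partners. The calculation places the HOMO of partner A at -6.0 eV at B3LYP-D3(BJ)/ma-def2-SVP (with p functions on hydrogen) and the LUMO of partner B at -1.8 eV at B3LYP-D3(BJ)/ma-def2-SVP (with p functions on hydrogen). The gap from the HOMO of partner A to the LUMO of partner B at B3LYP-D3(BJ)/ma-def2-SVP (with p functions on hydrogen), 4.1 eV, is smaller than the gap from the HOMO of partner B to the LUMO of partner A at B3LYP-D3(BJ)/ma-def2-SVP (with p functions on hydrogen), 7.4 eV.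

The path itself comes next. Along the path the bonds change in one stage. The breaking bond starts as C6-Br7 at 1.99 Å at the reactant end of the path, and the saddle point has C6-Br7 at 2.40 Å at the transition state. The forecast of 2.48 Å for C6-Br7 was 0.08 Å too long, which counts as a hit. On the forming side, the path ends with N2-C6 at 1.51 Å at the product end of the path, and the optimised saddle point has N2-C6 at 2.24 Å at the transition state. The forecast of 2.05 Å for N2-C6 was 0.19 Å too short.

This saddle point carries a single imaginary frequency of 434i cm-1. N2-C6 makes up 55% of the stretching of the two forming and breaking bonds in the imaginary mode, and C6-Br7 makes up 45% of the stretching of the two forming and breaking bonds in the imaginary mode.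

For the electronic side of the saddle point, the bond orders are of Wiberg's kind, in the IAO basis and the charges are IAO charges, at B3LYP-D3(BJ)/ma-def2-SVP (with p functions on hydrogen). The optimised structure has N2-C6 with a bond order of 0.30 at the transition state and C6-Br7 with a bond order of 0.52. Against the two ends of the path, N2-C6 has made 31% of its change in bond order, and C6-Br7 has made 46% of its change in bond order. On average the two forming and breaking bonds stand at 38% of their change in bond order, and the structure has a synchronicity of 0.81 at the transition state. As for the place of the saddle point along the path, the blind forecast that the transition state would be central does not hold: the saddle point is early.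

Partner A has given up 0.34 e of charge at the transition state, and partner B has taken up 0.34 e of charge at the transition state. The leaving atom carries -0.07 e on Br7 at the reactant end of the path and then -0.48 e on Br7 at the transition state. The attacking nitrogen carries -0.23 e on N2 at the reactant end of the path and then -0.11 e on N2 at the transition state.

What remains is the height of the climb. For the energies, barriers are counted from the complex of the two partners; the geometries were optimised in that medium too; unless something else is named they are given in electronic energy, in a conductor-like polarizable continuum model of acetonitrile, at PBE0-D3(BJ)/def2-TZVP//B3LYP-D3(BJ)/ma-def2-SVP (with p functions on hydrogen). The step has a reaction energy in electronic energy between the minima at the two ends of the path at PBE0-D3(BJ)/def2-TZVP//B3LYP-D3(BJ)/ma-def2-SVP (with p functions on hydrogen) in a conductor-like polarizable continuum model of acetonitrile that comes to -21.8 kcal/mol. On its way the path crosses a barrier in electronic energy above the complex of the two partners at PBE0-D3(BJ)/def2-TZVP//B3LYP-D3(BJ)/ma-def2-SVP (with p functions on hydrogen) in a conductor-like polarizable continuum model of acetonitrile that comes to 10.9 kcal/mol. The blind forecast of 15.5 kcal/mol for the barrier in electronic energy above the complex of the two partners at PBE0-D3(BJ)/def2-TZVP//B3LYP-D3(BJ)/ma-def2-SVP (with p functions on hydrogen) in a conductor-like polarizable continuum model of acetonitrile was 4.6 kcal/mol too high.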